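The forecaster thought at once of a four-membered arrangement when it saw `C[O:2][C:7](=O)[C:8](C)(C)[C:6]#N` going to `C[C:8](C)=[C:7]=O` and `C[O:2][C:6]#N`. As drawn, the methoxy oxygen O2 sits on the ester carbon C7, and C7 is joined to the quaternary carbon C8, which carries two methyl groups and the cyano carbon C6. In the products O2 is attached to C6, and C8 and C7 remain joined in the other fragment. Hence O2-C6 forms, while C8-C6 breaks and C7-O2 breaks.

How high would the climb be? The forecaster reasoned that a shift of the methoxy oxygen through so small a ring of reacting atoms would be electronically awkward. It expected the two methyl groups on C8 to help the forming fragment, but it thought that they could not make the process an easy one. From this the forecaster concluded that the barrier should be that of an ordinary four-centre migration.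

What would the saddle point look like? The forecaster argued that two sigma bonds are given up for one new one, so the step should cost energy. It reasoned that a step of that kind should have a transition state close to the products, a late one. The cut between C8 and C6 was expected to be far along by then, with that distance much stretched. The new contact between O2 and C6 was expected to be somewhat longer than a finished single bond between carbon and oxygen.

Now to the optimised structures, beginning with the bond that forms. At the saddle point the reacting atoms do make a ring of four atoms, and across it lies an O2-C6 distance of 1.51 Å at the transition state. The forecast of 1.85 Å for O2-C6 came out 0.34 Å too long. For reference, the separated end of the path has an O2-C6 distance of 1.28 Å at the product end of the path.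

The next question is the link from the quaternary carbon to the cyano carbon. It starts with a C8-C6 distance of 1.47 Å at the reactant end of the path, and the saddle point has a C8-C6 distance of 1.59 Å at the transition state. On this distance, the forecast of 2.05 Å for C8-C6 came out 0.46 Å too long.

The third bond is the one from the ester carbon to the methoxy oxygen. The calculation finds a C7-O2 distance of 1.34 Å at the reactant end of the path and then a C7-O2 distance of 1.99 Å at the transition state.

How far has each bond come? A word on the measures: the bond orders are of Wiberg's kind, in the IAO basis and the charges are IAO charges, at B3LYP-D3(BJ)/def2-SVP. By these measures O2-C6 has made 60% of its change in bond order at the transition state, and C8-C6 has made 23% of its change in bond order. For the ester bond, C7-O2 has made 73% of its change in bond order. Side by side, the bond order of C7-O2 at the transition state, 0.30, is smaller than that of C8-C6, 0.78. As for the sequence, along the path O2-C6 changes before C8-C6, and along the path C7-O2 changes before C8-C6. The bond that stays, between C8 and C7, shows a C8-C7 bond order of 1.09 at the transition state. Over the whole set, the three forming and breaking bonds have made 52% of their change in bond order on average. That settles where the saddle point lies on the path: the blind forecast that the transition state would be late does not hold: the saddle point is central.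

There remains the energy. The convention is this: unless something else is named, an energy here is an electronic energy at M06-2X/def2-TZVP on geometries from B3LYP-D3(BJ)/def2-SVP in the gas phase, and a barrier is counted from the minimum at the reactant end of the path. Between its two ends the step has a 48.8 kcal/mol reaction energy in electronic energy between the minima at the two ends of the path at M06-2X/def2-TZVP//B3LYP-D3(BJ)/def2-SVP in the gas phase. The geometry level itself yields a barrier of 81.4 kcal/mol in electronic energy above the minimum at the reactant end of the path at B3LYP-D3(BJ)/def2-SVP in the gas phase. A second functional on the same structures returns a barrier of 84.8 kcal/mol in electronic energy above the minimum at the reactant end of the path at ωB97M-V/def2-TZVP//B3LYP-D3(BJ)/def2-SVP in the gas phase. The climb from the ester to the four-membered saddle point comes out as a barrier of 86.7 kcal/mol in electronic energy above the minimum at the reactant end of the path at M06-2X/def2-TZVP//B3LYP-D3(BJ)/def2-SVP in the gas phase. The blind forecast of 55.0 kcal/mol for the barrier in electronic energy above the minimum at the reactant end of the path at M06-2X/def2-TZVP//B3LYP-D3(BJ)/def2-SVP in the gas phase came out 31.7 kcal/mol too low.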